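What is the barrier of the step below, and which quantity does that word stand for?

The ring in which the bonds change holds five atoms, and the reaction as drawn names them: `CC(C)[C:6]#[N+:3][O-:9].C[CH:2]=[S:4]>>CC(C)[C:6]1=[N:3][O:9][C@@H:2](C)[S:4]1`. On the left, C6 carries the isopropyl group and is joined to N3, which is joined to O9; N3 bears the formal positive charge and O9 the formal negative charge. In the partner, C2 carries the methyl group and is doubly bonded to S4. Two bonds form, C6-S4 and O9-C2. S4-C2 drops to a single bond, and C6-N3 drops from a triple to a double bond. The step drawn here, read from left to right, is a 1,3-dipolar cycloaddition of a nitrile oxide to a thiocarbonyl group.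

Two questions stand open. How high does the saddle point lie, and from which starting point is it counted? And what becomes of the number when one kind of energy replaces the next?

Unless something else is named, an energy here is an electronic energy at ωB97M-V/def2-TZVP on geometries from B3LYP-D3(BJ)/def2-SVP in the gas phase and a barrier is counted from the separated molecules. On that convention the step has a barrier of 1.5 kcal/mol at ωB97M-V/def2-TZVP//B3LYP-D3(BJ)/def2-SVP in the gas phase, in electronic energy, above the separated molecules. With the zero moved to the other starting point, the same saddle point carries a barrier of 7.3 kcal/mol at ωB97M-V/def2-TZVP//B3LYP-D3(BJ)/def2-SVP in the gas phase, in electronic energy, above the complex of the two partners.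

Now the kinds of energy, back on the first zero and starting from the bare electronic energy. Zero-point energy is the vibrational energy that a molecule retains even in its lowest vibrational state. Once it is included, the step has a barrier of 2.5 kcal/mol at ωB97M-V/def2-TZVP//B3LYP-D3(BJ)/def2-SVP in the gas phase, in electronic energy with zero-point energy, above the separated molecules. Enthalpy is the next term on the ladder, and there the step shows a barrier of 2.0 kcal/mol at ωB97M-V/def2-TZVP//B3LYP-D3(BJ)/def2-SVP in the gas phase, in enthalpy, above the separated molecules. At B3LYP-D3(BJ)/def2-SVP in the gas phase, enthalpy in place of electronic energy moves the barrier, counted from the separated molecules, by 0.5 kcal/mol: the two values count as about the same.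

How high does the saddle point stand in free energy? With the harmonic treatment of the vibrations, the step has a barrier of 14.6 kcal/mol at ωB97M-V/def2-TZVP//B3LYP-D3(BJ)/def2-SVP in the gas phase, in free energy (harmonic, 1 atm), above the separated molecules. At B3LYP-D3(BJ)/def2-SVP in the gas phase, free energy (harmonic, 1 atm) in place of electronic energy raises the barrier, counted from the separated molecules, by 13.1 kcal/mol. The low modes get their own treatment in the next value, where the step carries a barrier of 15.2 kcal/mol at ωB97M-V/def2-TZVP//B3LYP-D3(BJ)/def2-SVP in the gas phase, in free energy (low modes after Grimme, 1 atm), above the separated molecules.

The standard state comes last on the ladder. With the other standard state, the harmonic treatment gives a barrier of 12.7 kcal/mol at ωB97M-V/def2-TZVP//B3LYP-D3(BJ)/def2-SVP in the gas phase, in free energy (harmonic, 1 M), above the separated molecules. The treatment of the low modes then gives a barrier of 13.3 kcal/mol at ωB97M-V/def2-TZVP//B3LYP-D3(BJ)/def2-SVP in the gas phase, in free energy (low modes after Grimme, 1 M), above the separated molecules.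

Where does the step lead? The ring closure has a reaction energy of -43.2 kcal/mol at ωB97M-V/def2-TZVP//B3LYP-D3(BJ)/def2-SVP in the gas phase, in electronic energy, between the minima at the two ends of the path. The same path shows a reaction energy of -34.7 kcal/mol at B3LYP-D3(BJ)/def2-SVP in the gas phase, in electronic energy, between the minima at the two ends of the path.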